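Let us write the step on the board and read it from left to right: `Clc1ccc([CH:8]=[N+:2]=[N-:5])cc1.FC(F)[C:4]#[CH:1]>>FC(F)[C:4]1=[CH:1][C@@H:8](c2ccc(Cl)cc2)[N:2]=[N:5]1`. The forecaster thought that the diazo carbon C8 would carry the nucleophilic character of its molecule. Let us look at the drawing with that thought beside it. C8 bears the chlorophenyl ring and a hydrogen, and it is bonded to N2, which is bonded to the terminal nitrogen N5. In the other molecule, C1 carries a hydrogen and C4 carries the difluoromethyl group. The two bonds that form are C8-C1 and N5-C4, and with them a ring of five atoms closes: C8, N2, N5, C4 and C1.

As drawn, from left to right, this step is a 1,3-dipolar cycloaddition of a diazo compound to an alkyne.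

To keep our names straight, partner A is `[N-:5]=[N+:2]=[CH:8]c1ccc(Cl)cc1`, which bears N2, N5 and C8, and partner B is `[CH:1]#[C:4]C(F)F`, which bears C1 and C4.

The forecaster reasoned that the difluoromethyl group would pull density away from the alkyne and leave C1 as the electrophilic end. It concluded that the C8-C1 contact should be clearly the shorter one at the transition state. The forecaster pictured N5-C4 as only loosely engaged, with N5 having to bend in toward the substituted carbon. It assumed that the difluoromethyl group would add a cost on that side and that this should keep the distance long. For the height of the climb, the forecaster reasoned that a reactive diazo compound and an electron-poor alkyne should add readily. The forecaster argued that a strongly exothermic addition of a matched nucleophile and electrophile should pass through an early transition state with long forming bonds.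

Now we turn to the calculation, and we fix our terms on the board. The level is ωB97X-D/def2-TZVP//B3LYP-D3(BJ)/def2-SVP in the gas phase and the energies are given in electronic energy, unless something else is named; a barrier is counted from the separated molecules. The saddle point between the two ends carries a single imaginary frequency of 435i cm-1, and the path has a single stage. We can ask how that motion divides between the two new contacts. Of the stretching of the two forming bonds in the imaginary mode, C8-C1 makes up 63%.

What do the contacts look like at that point? Taking the carbon-carbon contact, the optimised structure has C8-C1 at 2.22 Å at the transition state, and the forecast of 2.22 Å for C8-C1 was exactly right, which counts as a hit. On the nitrogen side we find N5-C4 at 2.32 Å. The forecast of 2.68 Å for N5-C4 was 0.36 Å too long. In the finished ring we have C8-C1 at 1.50 Å at the product end of the path, and with it N5-C4 at 1.43 Å.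

Now we move over to the energy column. Across the whole step, the calculation gives a -54.3 kcal/mol reaction energy in electronic energy between the separate, relaxed molecules of the two sides at ωB97X-D/def2-TZVP//B3LYP-D3(BJ)/def2-SVP in the gas phase. What does it cost to bring the two partners into the saddle-point geometry, and what do they get back from each other? The 16.3 kcal/mol of electronic energy to distort partner A, the 8.5 kcal/mol of electronic energy to distort partner B and the electronic interaction energy of -15.1 kcal/mol between them add up to the barrier of 9.7 kcal/mol in electronic energy above the separated molecules at B3LYP-D3(BJ)/def2-SVP in the gas phase. On that same geometry, the energy we have taken as our reference comes to a 15.1 kcal/mol barrier in electronic energy above the separated molecules at ωB97X-D/def2-TZVP//B3LYP-D3(BJ)/def2-SVP in the gas phase. The blind forecast of 13.0 kcal/mol for the barrier in electronic energy above the separated molecules at ωB97X-D/def2-TZVP//B3LYP-D3(BJ)/def2-SVP in the gas phase was 2.1 kcal/mol too low.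

Next we sketch the frontier orbitals at the side of the board. We draw in the HOMO of partner A at -5.7 eV at B3LYP-D3(BJ)/def2-SVP and the LUMO of partner B at -0.1 eV at B3LYP-D3(BJ)/def2-SVP, and beneath them the HOMO of partner B at -8.5 eV at B3LYP-D3(BJ)/def2-SVP and the LUMO of partner A at -1.8 eV at B3LYP-D3(BJ)/def2-SVP. The gap from the HOMO of partner B to the LUMO of partner A at B3LYP-D3(BJ)/def2-SVP, 6.6 eV, is larger than the gap from the HOMO of partner A to the LUMO of partner B at B3LYP-D3(BJ)/def2-SVP, 5.6 eV.

That leaves the question of how far the electrons have moved at the saddle point. By bond order is meant the Wiberg bond order in the IAO basis, by charge the IAO charge, at B3LYP-D3(BJ)/def2-SVP. Across the gap between the molecules, partner A has given up 0.13 e of charge at the transition state, and partner B has taken up 0.13 e of charge at the transition state.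

How far along the path does this point stand? We begin with the new contacts, which show a bond order of 0.31 for C8-C1 at the transition state and a bond order of 0.24 for N5-C4. Inside the partners we meet a bond order of 1.27 for C8-N2, a bond order of 2.56 for C1-C4 and a bond order of 2.30 for N5-N2. As for the progress of the new contacts, C8-C1 has covered 30% of the way to its product bond order, and N5-C4 has covered 22% of the way to its product bond order. The two forming bonds have made 26% of their change in bond order on average. The blind forecast that the transition state would be early holds: the transition state is early.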